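In the step `CC(=O)[N-:5][N+:1](C)=[CH2:6].C[CH:7]=[CH2:8]>>CC(=O)[N:5]1[N:1](C)[CH2:6][CH2:8][C@@H:7]1C`, which bonds change between the labelled atoms, and how high is its barrier?

In `CC(=O)[N-:5][N+:1](C)=[CH2:6]` an acetyl group sits on N5, which carries the formal negative charge, while N1, with the formal positive charge, bears a methyl group and is double-bonded to the methylene end C6. In `C[CH:7]=[CH2:8]`, which is propene, a methyl group sits on C7, and C8 is the methylene end of the double bond.

The step drawn here, read from left to right, is a 1,3-dipolar cycloaddition of an azomethine imine to an alkene.

The dipole has N5 and C6 as its ends and N1 as its middle atom, and its partner reacts through C7 and C8. C6-C8 forms and N5-C7 forms, each as a new single bond. C6-N1 drops to a single bond, and C8-C7 drops to a single bond. The product `CC(=O)[N:5]1[C@@H:7](C)[CH2:8][CH2:6][N:1]1C` holds a new five-membered ring of N5, N1, C6, C8 and C7, with N1 and N5 now neutral and C7 a stereocentre bearing its methyl group and one hydrogen.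

Measured from the separated molecules, the two barriers share one level, B3LYP-D3(BJ)/def2-SVP in the gas phase, which also gave geometries and harmonic frequencies; in this class two molecules meet at the saddle point.

At absolute zero the vibrations still hold energy, the zero-point energy; its change up to the saddle point corrects the electronic barrier.

This step's barrier is 7.0 kcal/mol in electronic energy and 8.7 kcal/mol with zero-point energy: a correction of +1.7 kcal/mol.

101 steps of the class are counted: their median correction is +1.5 kcal/mol, and four of five run from +1.2 kcal/mol to +1.7 kcal/mol; this step's correction lies at the upper end of that range.

With 1.5 kcal/mol added, the electronic barrier met the barrier with zero-point energy within 0.3 kcal/mol in at least four of five counted steps; the same serves for a further step of the class.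

The rule's answer for this step is 8.5 kcal/mol, the calculated barrier 8.7 kcal/mol; they part by 0.2 kcal/mol: inside the margin.

How often such an estimate holds was counted on some computed cases of the class; for further cases it may hold less often.

The transition state computed for this step is the endo one; the exo one lies lower in energy.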